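I start with the drawing. `C[C:7]#[N+:5][CH2-:9].C[C:8](C)=[CH:4]CC#N>>C[C:7]1=[N:5][CH2:9][C@H:4](CC#N)[C:8]1(C)C`

Now I read off the groups. In the left-hand molecule the chain runs from C7 through N5 to C9. C7 carries a methyl group. N5 bears the formal positive charge. C9 is a methylene end with the formal negative charge. In the right-hand molecule C8 and C4 share the double bond. C8 carries two methyl groups. C4 carries one hydrogen and a methylene group that leads on to the cyano group.

Next I pair up the ends. C7-C8 forms. C9-C4 forms. C8-C4 drops to a single bond, and C7-N5 drops from a triple to a double bond. The product holds a five-membered ring, and the two methyl groups stay together on one ring carbon.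

The step drawn here, read from left to right, is a 1,3-dipolar cycloaddition of a nitrile ylide to an alkene.

I fix the structures now. The saddle point and the minima on both sides were optimised at B3LYP-D3(BJ)/def2-SVP. Every other level in this account is a single point on those structures. I keep them and change only the level. What happens to the barrier then? How high is it at each level? And what becomes of the reaction energy?

The setting, unless another is named: electronic energy, B3LYP-D3(BJ)/def2-SVP, the gas phase, with a barrier measured from the separated molecules.

I take the shifts before the barriers. I hold the functional and change the basis set.

In electronic energy in the gas phase, the change from B3LYP-D3(BJ)/def2-SVP to B3LYP-D3(BJ)/def2-TZVP//B3LYP-D3(BJ)/def2-SVP raises the barrier, counted from the separated molecules, by 2.6 kcal/mol.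

Now functional and basis set both change.

In electronic energy in the gas phase, the change from B3LYP-D3(BJ)/def2-SVP to ωB97M-V/def2-TZVP//B3LYP-D3(BJ)/def2-SVP raises the barrier, counted from the separated molecules, by 3.1 kcal/mol.

That settles the shifts. I move on to the barriers themselves, one level at a time, and I begin where the structures were found.

This step has a barrier that comes to 3.3 kcal/mol above the separated molecules, in electronic energy at B3LYP-D3(BJ)/def2-SVP in the gas phase. Next I write down a barrier that comes to 2.2 kcal/mol above the separated molecules, in electronic energy at B3LYP-D3(BJ)/6-31G(d)//B3LYP-D3(BJ)/def2-SVP in the gas phase. Then comes a barrier that comes to 5.9 kcal/mol above the separated molecules, in electronic energy at B3LYP-D3(BJ)/def2-TZVP//B3LYP-D3(BJ)/def2-SVP in the gas phase. The list closes with a barrier that comes to 6.4 kcal/mol above the separated molecules, in electronic energy at ωB97M-V/def2-TZVP//B3LYP-D3(BJ)/def2-SVP in the gas phase.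

Now the two ends of the path. The product has both new bonds and the five-membered ring, and the reactants are two separate molecules. How much energy lies between those two sides at each level? I keep the same order.

I begin with a reaction energy of -70.9 kcal/mol between the separate, relaxed molecules of the two sides, in electronic energy at B3LYP-D3(BJ)/def2-SVP in the gas phase. Next stands a reaction energy of -74.1 kcal/mol between the separate, relaxed molecules of the two sides, in electronic energy at B3LYP-D3(BJ)/6-31G(d)//B3LYP-D3(BJ)/def2-SVP in the gas phase. Then comes a reaction energy of -65.6 kcal/mol between the separate, relaxed molecules of the two sides, in electronic energy at B3LYP-D3(BJ)/def2-TZVP//B3LYP-D3(BJ)/def2-SVP in the gas phase. I close on a reaction energy of -78.1 kcal/mol between the separate, relaxed molecules of the two sides, in electronic energy at ωB97M-V/def2-TZVP//B3LYP-D3(BJ)/def2-SVP in the gas phase.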